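`C[CH2:7][C@@H:6](O)[C:2](C)(C)[CH:3]=O`

C7-C3, C2-C3 and C6-C7 are the bonds at stake in this step, `C[CH2:7][C@@H:6](O)[C:2](C)(C)[CH:3]=O>>C[C:2](C)=[CH:6]O.C[CH2:7][CH:3]=O`. Steps of two public data sets, computed anew, with the same pattern of forming, breaking and order-changing bonds between the same elements make up its class.

What is the reactant? It is an open-chain hydroxy aldehyde with five carbons in its main chain. C3 is the aldehyde carbon: it bears one hydrogen and the carbonyl oxygen, and its remaining bond goes to C2. C2 is a quaternary carbon that carries two methyl groups and is bonded to C3 and C6. C6 bears the hydroxyl group and a hydrogen, and it is the one stereocentre as drawn. C7 is a methylene carbon, bonded to C6 and to a terminal methyl group, so an ethyl group stands on C6.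

Which bonds change? One bond forms, C7-C3. Two bonds break, C2-C3 and C6-C7. The C2-C6 bond, single in the reactant, rises to a double bond. Each hydrogen stays on the atom that bears it in the reactant, and each oxygen stays on its carbon.

Which atoms make up the saddle point's ring? C2, C3, C7 and C6 are the reacting atoms, and there they form a ring of four atoms.

What comes out? Two molecules come out. The enol `C[C:2](C)=[CH:6]O` holds the new double bond: C2 bears its two methyl groups, C6 its hydroxyl group and hydrogen, and the stereocentre is gone. Propanal, `C[CH2:7][CH:3]=O`, holds the new single bond: its aldehyde carbon C3 now bears the ethyl group.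

Geometries from B3LYP-D3(BJ)/def2-SVP; on them electronic energies in the gas phase, barriers from the minimum at the reactant end of the path. +0.2 kcal/mol: by so much this step's barrier moves from B3LYP/def2-SVP, 75.5 kcal/mol, to B3LYP-D3(BJ)/def2-SVP, 75.7 kcal/mol. The 413 steps of its class computed alike show -0.5 kcal/mol in the median for that change, eight of ten between -1.3 kcal/mol and +0.1 kcal/mol: this step lies over the upper end of that span. Between B3LYP/def2-SVP and B3LYP-D3(BJ)/def2-SVP the class's median move is small, -0.5 kcal/mol: on a next step of this class computed alike it is the allowance that counts: 0.8 kcal/mol around the barrier at B3LYP/def2-SVP with the median added, as in eight of ten or more of these steps. For this step too the sum came within the allowance: 75.0 kcal/mol, 0.7 kcal/mol from its barrier at B3LYP-D3(BJ)/def2-SVP; that allowance is the span's longer side: a step can lie beyond the nearer end of the span and within the allowance; with nothing added the two barriers lie 0.2 kcal/mol apart; this step is one of the 413 steps counted.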